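What can be read off the drawings alone? In the carbamimidoyl member the reaction is `[H]/N=C(/N)[C:7](N)([C:2]#N)[C-:1]=[NH2+:8]>>[H]/N=C(N)\[C:7](N)=[C:1](\[C:2]#N)[NH2:8]`, in the isopropenyl member `C=C(C)[C:7](N)([C:2]#N)[C-:1]=[NH2+:8]>>C=C(C)/[C:7](N)=[C:1](/[C:2]#N)[NH2:8]`. C7 bears an amino group, the cyano carbon C2, the formally negative C1 and the one group that is changed. C1 is doubly bonded to the formally positive N8. In the step C1-C2 forms and C7-C2 breaks. C2, C1 and C7 make up a ring of three atoms at the transition state. The varied group therefore sits directly on an atom that gives up a bond, and next to the atom that receives one.

What would one make of that without a number? The forecaster pictured the cyano group bridging from C7 to C1 while negative charge passes toward C7. It reasoned that whatever takes up that charge at C7 would bring the barrier down. The forecaster judged the imine unit of the carbamimidoyl group to be the more effective outlet for that charge than a plain alkene. The amino group on C7 was thought to cancel in the comparison. The forecaster therefore expected the carbamimidoyl member to have the lower barrier, by a moderate margin.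

What has to be fixed before any energy is quoted? For all that comes next, the level is ωB97M-V/def2-TZVP//B3LYP-D3(BJ)/def2-SVP in the gas phase and the energies are given in electronic energy, unless something else is named; a barrier is counted from the minimum at the reactant end of the path. On the order of the two barriers: the blind forecast that the carbamimidoyl member would have the lower barrier does not hold: the barrier in electronic energy above the minimum at the reactant end of the path at ωB97M-V/def2-TZVP//B3LYP-D3(BJ)/def2-SVP in the gas phase for the carbamimidoyl member, 29.6 kcal/mol, is higher than that for the isopropenyl member, 27.6 kcal/mol. From one member to the other the calculation gives that the barrier in electronic energy above the minimum at the reactant end of the path at ωB97M-V/def2-TZVP//B3LYP-D3(BJ)/def2-SVP in the gas phase of the isopropenyl member lies 2.0 kcal/mol below that of the carbamimidoyl member. On the size of the gap: the blind forecast of 2.5 kcal/mol for the gap by which the carbamimidoyl member would lie below the other, both barriers taken in electronic energy above the minimum at the reactant end of the path at ωB97M-V/def2-TZVP//B3LYP-D3(BJ)/def2-SVP in the gas phase, came out 4.5 kcal/mol too large.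

How far along is each transition state? One convention comes in here: bond orders are Wiberg bond orders in the IAO basis, at B3LYP-D3(BJ)/def2-SVP. The bond to ask about next is the new one to C1. The calculation gives that C1-C2 stands at 56% of its change in bond order at the transition state of the carbamimidoyl member, and that C1-C2 stands at 51% of its change in bond order at the transition state of the isopropenyl member. For the bond leaving C7 and for the evenness of the change, the two members are about the same in the mean share of their change in bond order that the two forming and breaking bonds have made, the share of its change in bond order that C7-C2 has made and the synchronicity, all at the transition state. As to the place on the path, the transition state is central in both members.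

Where does the step end? The calculation gives that the reaction energy in electronic energy between the minima at the two ends of the path at ωB97M-V/def2-TZVP//B3LYP-D3(BJ)/def2-SVP in the gas phase for the carbamimidoyl member, -34.7 kcal/mol, is higher than that for the isopropenyl member, -37.2 kcal/mol.

What does the geometry's own level give for the two climbs? There the calculation gives a barrier of 24.6 kcal/mol in electronic energy above the minimum at the reactant end of the path at B3LYP-D3(BJ)/def2-SVP in the gas phase for the carbamimidoyl member. Beside it stands a barrier of 22.3 kcal/mol in electronic energy above the minimum at the reactant end of the path at B3LYP-D3(BJ)/def2-SVP in the gas phase for the isopropenyl member.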